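`C=[CH:6][C:2](C)(C)[C:8](=[O:3])[N:1](C)C`

Start at the carbonyl, as a synthetic chemist reads a drawing: C8 carries O3 and the nitrogen N1 of a dimethylamide group, and its other neighbour, C2, is a quaternary carbon with two methyl groups and a vinyl group attached through C6. The reaction as drawn is `C=[CH:6][C:2](C)(C)[C:8](=[O:3])[N:1](C)C>>C[C:2](C)=[C:8]=[O:3].C=[CH:6][N:1](C)C`. The class of this step gathers steps that start from one molecule, drawn from two public data sets and recomputed alike, in each of which, as here, a carbon-nitrogen bond forms, a carbon-carbon bond breaks, a carbon-nitrogen bond breaks and a carbon-carbon single bond becomes a double bond. In the steps of one class the same bonds change and the same ones share an atom; the members have at most 10 non-hydrogen atoms. The starting material is one neutral open-chain amide, and it comes apart into two neutral molecules. C6 is the inner carbon of the vinyl group: it holds one hydrogen and the terminal methylene, and its only link to the rest of the molecule is C2. N1 holds two methyl groups besides C8 and has no hydrogen, and C2 has no hydrogen either. One bond forms and two break. N1-C6 forms, joining the amide nitrogen to the vinyl carbon. C2-C6 breaks, taking the vinyl group off the quaternary carbon, and N1-C8 breaks, taking the nitrogen off the carbonyl carbon. C2-C8 rises to a double bond. At the saddle point N1, C8, C2 and C6 form a ring of four atoms, with O3 outside it. One product is the ketene `C[C:2](C)=[C:8]=[O:3]`, in which C8 now bears only C2 and O3. The other is the enamine `C=[CH:6][N:1](C)C`, in which the dimethylamino group stands directly on C6. Gas phase, electronic energies, barriers from the minimum at the reactant end of the path; the geometries come from B3LYP-D3(BJ)/def2-SVP. This step's barrier is 81.4 kcal/mol at B3LYP/def2-SVP and 80.4 kcal/mol at B3LYP-D3(BJ)/def2-SVP: it moves by -1.0 kcal/mol. Over 419 steps of the class, computed alike, that change has a median of -0.5 kcal/mol; its middle eight tenths run from -1.5 kcal/mol to +0.1 kcal/mol: this step lies inside that span. In the median the class hardly moves, by -0.5 kcal/mol: what matters is the allowance; the barrier at B3LYP-D3(BJ)/def2-SVP of a next step computed alike is estimated by its barrier at B3LYP/def2-SVP with the class's median added, give or take 1.0 kcal/mol: eight of ten or more of the counted steps lay inside. With nothing added this step's barriers at B3LYP/def2-SVP and at B3LYP-D3(BJ)/def2-SVP lie 1.0 kcal/mol apart; once the median is added the distance is 0.5 kcal/mol (the sum: 80.9 kcal/mol): within the allowance. The 419 steps counted include this step.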